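In `C=CC[N+:9](=[CH2:3])[O-:2].CCOC(=O)[C:6]#[CH:8]>>C=CC[N:9]1[CH2:3][CH:8]=[C:6](C(=O)OCC)[O:2]1` two bonds have to be made, C3-C8 and O2-C6, and two drawn multiple bonds have to give way: C3-N9 drops to a single bond and C8-C6 drops to a double bond. As drawn, from left to right, this step is a 1,3-dipolar cycloaddition of a nitrone to an alkyne. Neither molecule holds a ring as drawn. The nitrone `C=CC[N+:9](=[CH2:3])[O-:2]` brings three linked reacting atoms in a row: C3, N9 and O2. C3 is a methylene end, doubly bonded to N9. N9 carries the formal positive charge and, as its third substituent, an allyl group, whose terminal carbon-carbon double bond stands outside the bonds that change. O2 is singly bonded to N9 and carries the formal negative charge. The alkyne `[CH:8]#[C:6]C(=O)OCC` brings two reacting atoms, the two carbons of its triple bond. C8 is the terminal carbon and bears one hydrogen. C6 is the internal carbon and bears the ethyl ester group, attached through its carbonyl carbon. The pairing as drawn is therefore specific: the methylene end C3 meets the hydrogen-bearing carbon C8, and the oxygen O2 meets the ester-bearing carbon C6. In the product `C=CC[N:9]1[CH2:3][CH:8]=[C:6](C(=O)OCC)[O:2]1` the new bonds close a five-membered ring of N9, C3, C8, C6 and O2, and the formal charges are gone. N9 now bears the allyl group as a neutral ring nitrogen, C3 is a ring methylene, and the ring's one double bond joins C8, with its hydrogen, to C6, with its ester group. Both barriers are electronic energies in the gas phase, counted from the separated molecules, on geometries from B3LYP-D3(BJ)/def2-SVP. From B3LYP-D3(BJ)/def2-SVP to B3LYP-D3(BJ)/def2-TZVP this step's barrier goes from 2.4 kcal/mol to 7.1 kcal/mol: by +4.7 kcal/mol. That move has a median of +4.6 kcal/mol in its class (194 steps computed alike) and runs from +3.8 kcal/mol to +5.4 kcal/mol in eight of ten: this step lies inside that span. In eight of ten or more of these steps the class's median, added to the barrier at B3LYP-D3(BJ)/def2-SVP, gave the barrier at B3LYP-D3(BJ)/def2-TZVP to within 0.8 kcal/mol: on a next step of the class computed alike allow for that much. This step's own sum, 7.0 kcal/mol, misses its barrier at B3LYP-D3(BJ)/def2-TZVP by 0.1 kcal/mol: within the allowance.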